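A: Take `CO[CH2:7][C@@H:1](C#N)[O:6][CH:8]=[O:9]`. C1 carries the cyano group and the oxygen O6 of a formate group. The neighbouring carbon C7 carries H7 and a methoxy group.

B: And what becomes of it?

A: As drawn, the reaction is `CO[CH2:7][C@@H:1](C#N)[O:6][CH:8]=[O:9]>>CO/[CH:7]=[CH:1]/C#N.[O:6]=[CH:8][OH:9]`. The carbonyl oxygen O9 takes H7 from C7, so H7-O9 forms and H7-C7 breaks. C1-O6 breaks in the same step. The reacting atoms form a ring of six atoms at the transition state. C7-C1 rises to a double bond, O6-C8 rises to a double bond and C8-O9 drops to a single bond. Formic acid leaves, and the alkene `CO/C=C/C#N` stays behind.

B: What changes from member to member?

A: The group on C7, and nothing else. The other members are `C[CH2:7][C@@H:1](C#N)[O:6][CH:8]=[O:9]` with methyl, `COC(=O)[CH2:7][C@H:1](C#N)[O:6][CH:8]=[O:9]` with methoxycarbonyl and `N#C[C@H:1]([CH2:7]C(F)(F)F)[O:6][CH:8]=[O:9]` with trifluoromethyl. Each group stands directly on the carbon that gives up H7, one bond from the carbon that gives up O6.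

B: Can they be sorted as drawn?

A: By the atom attached to C7. The methoxy group joins through oxygen and the other three join through carbon. That carbon is a carbonyl carbon in methoxycarbonyl, it bears three fluorines in trifluoromethyl and three hydrogens in methyl.

B: What would one expect from the structures alone?

A: The forecaster reasoned that C7 would take on negative character as it gives up H7. The ester group should pull electron density from C7 and steady that charge, so its barrier should be the lowest. The trifluoromethyl group was expected to come next on its inductive pull. The forecaster judged that the methoxy group would be mixed, with a lone pair that would repel the charge and conjugation that would help. It should land between trifluoromethyl and methyl. The methyl group should give the highest barrier on its weak donation.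

B: Where do the barriers land?

A: One convention comes ahead of them: unless something else is named, barriers are counted from the reactant at its lowest located minimum and given in electronic energy, in the gas phase, at ωB97M-V/def2-TZVP//B3LYP-D3(BJ)/def2-SVP. The blind forecast that the barriers would rise in the order the methoxycarbonyl member, the trifluoromethyl member, the methoxy member and the methyl member does not hold: in rising order of the barrier in electronic energy above the reactant at its lowest located minimum at ωB97M-V/def2-TZVP//B3LYP-D3(BJ)/def2-SVP in the gas phase: the methoxycarbonyl member, 46.0 kcal/mol; the trifluoromethyl member, 50.6 kcal/mol; the methyl member, 54.4 kcal/mol; the methoxy member, 55.5 kcal/mol.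

B: Now the reaction energies.

A: In rising order of the reaction energy in electronic energy between the separate, relaxed molecules of the two sides at ωB97M-V/def2-TZVP//B3LYP-D3(BJ)/def2-SVP in the gas phase: the methoxy member, 4.4 kcal/mol; the methyl member, 11.0 kcal/mol; the methoxycarbonyl member, 12.8 kcal/mol; the trifluoromethyl member, 14.8 kcal/mol.

B: Does the reaction energy go along with the barrier here?

A: Among the four members, in five of the six pairs that differ in both, the lower barrier in electronic energy above the reactant at its lowest located minimum at ωB97M-V/def2-TZVP//B3LYP-D3(BJ)/def2-SVP in the gas phase goes with the higher reaction energy between the separate, relaxed molecules of the two sides, in the other one with the lower.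

B: Next, the breaking carbon-oxygen bond at the transition state.

A: In rising order of the length of C1-O6 at the transition state: the methoxycarbonyl member, 1.82 Å; the trifluoromethyl member, 1.89 Å; the methyl member, 2.01 Å, and the methoxy member, 2.02 Å, about the same.

B: Does that distance go along with the barrier?

A: Among the four members, in every pair that differs in both, the lower barrier in electronic energy above the reactant at its lowest located minimum at ωB97M-V/def2-TZVP//B3LYP-D3(BJ)/def2-SVP in the gas phase goes with the shorter C1-O6 distance at the transition state; in one further pair the barrier differs though that distance does not.

B: And the hydrogen on its way to O9?

A: In rising order of the length of H7-O9 at the transition state: the methoxycarbonyl member, 1.20 Å, and the trifluoromethyl member, 1.22 Å, about the same; the methoxy member, 1.34 Å, and the methyl member, 1.34 Å, about the same.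

B: Does the H7-O9 distance go along with the barrier?

A: Among the four members, in every pair that differs in both, the lower barrier in electronic energy above the reactant at its lowest located minimum at ωB97M-V/def2-TZVP//B3LYP-D3(BJ)/def2-SVP in the gas phase goes with the shorter H7-O9 distance at the transition state; in two further pairs the barrier differs though that distance does not.

B: What about the bond that H7 is leaving?

A: For that bond, in rising order of the length of H7-C7 at the transition state: the methoxy member, 1.29 Å, and the methyl member, 1.29 Å, about the same; the trifluoromethyl member, 1.39 Å, and the methoxycarbonyl member, 1.42 Å, about the same.

B: Lengths are one measure. How far has each bond changed at the transition state?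

A: The bond orders are of Wiberg's kind, in the IAO basis, at B3LYP-D3(BJ)/def2-SVP. The transition state is central in all four members. Taking the carbon-oxygen bond, in rising order of the share of its change in bond order that C1-O6 has made at the transition state: the methoxycarbonyl member, 46%; the trifluoromethyl member, 53%; the methyl member, 61%, and the methoxy member, 62%, about the same.

B: And the two bonds to H7?

A: On the oxygen side, in rising order of the share of its change in bond order that H7-O9 has made at the transition state: the methoxy member, 40%, and the methyl member, 42%, about the same; the methoxycarbonyl member, 54%, and the trifluoromethyl member, 54%, about the same. On the carbon side, in rising order of the share of its change in bond order that H7-C7 has made at the transition state: the methoxy member, 47%, and the methyl member, 50%, about the same; the trifluoromethyl member, 57%, and the methoxycarbonyl member, 60%, about the same.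

B: Does any one member have something particular to add?

A: Yes, in the balance of those two bonds: at the transition state of the trifluoromethyl member, H7-C7 and H7-O9 are about equally far along.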